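`Oc1ccc(-c2nc(-c3ccc([O:4][C@H:3]4[CH2:5][CH2:7][CH2:6][N:1]([CH3:2])[CH2:8]4)cc3)no2)cc1`

Two groups sit next to the moving part: a methyl group, C2, on N1, and an aryloxy group joined through O4 to C3. That oxygen leads to a benzene ring, which carries an oxadiazole ring, and a phenol ring lies at the far end. The full molecule is `Oc1ccc(-c2nc(-c3ccc([O:4][C@H:3]4[CH2:5][CH2:7][CH2:6][N:1]([CH3:2])[CH2:8]4)cc3)no2)cc1`. The moving part is the saturated ring C6-C7-C5-C3-C8-N1, in which C6 also bonds back to N1. How does this ring move? The step is a piperidine ring passing out of its chair. In the chair, O4 on C3 is equatorial and C2 on N1 is equatorial. The source of coordinates and energies is the neural network potential OrbMol v2.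

The forecaster began from the ordinary carbocyclic path from chair to twist-boat, with the cost coming from forcing a run of ring atoms through a half-chair that eclipsed adjacent bonds and opened angles. The twist-boat was taken as a true but shallow minimum, since it kept some eclipsing and gained a little flagpole-type crowding. N1, with a lone pair in place of a hydrogen and with shorter bonds, was judged to ease the torsional strain only a little. The methyl group C2 was thought able to stay roughly pseudo-equatorial, and any inversion or flattening at N1 added softness rather than much strain. The forecaster reasoned that the twist-boat could not place both substituents ideally, which added a small penalty, though the changed spatial relation between the C3-O4 bond and the lone pair on N1 could offset part of it. The oxadiazole and phenol portions were set aside as too remote to contribute beyond minor relaxation. On these grounds the forecaster committed to a moderate barrier and an uphill change.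

The potential was trained to match ωB97M-V/def2-TZVPD. A chair lies at the start and a twist-boat at the end. In the chair the total pucker of the ring is 0.58 Å, at the saddle point 0.59 Å, in the twist-boat 0.79 Å. The total of the bond angles around N1 goes from about 335° in the chair to 330° at the transition state and to about 335° in the twist-boat. Values are gas-phase electronic energy, counted from the starting form. The chair reaches the saddle point over a 9.8 kcal/mol barrier. The barrier rests on a single starting conformer. The end lies 4.9 kcal/mol above the start, and the twist-boat faces a barrier of 4.9 kcal/mol for the way back. On the barrier the forecaster gave 10.6 kcal/mol, which is 0.8 kcal/mol too high. The guess of 5.9 kcal/mol for end minus start came out 1.0 kcal/mol too high. This is the first leg of a ring inversion; the way on to the other chair was not computed.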